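`C[CH:9]=[CH2:5].N[CH2:3][CH2:2]O`

Student: How high is the barrier when propene takes two hydrogens from the neighbouring carbons that carry an amino and a hydroxyl group, and what does the transition state look like?

Tutor: The forecaster thought of the product side straight away: the amino group on C3 and the hydroxyl group on C2 should both feed electron density into the forming double bond, and that should make giving up the two hydrogens cheaper than it would be for a bare alkane. It reasoned that the hydrogenation of propene would be strongly downhill, and it concluded that the whole step should be roughly thermoneutral or mildly exothermic. From that the forecaster inferred a transition state in the middle of the path.

Now look at what the drawings themselves say. C3 and C2 are bonded to each other, and propene offers the double bond C9-C5, with the methyl group on C9. H3 leaves C3 and lands on C9, and H2 leaves C2 and lands on C5. The bonds H3-C3 and H2-C2 break, and the bonds C9-H3 and C5-H2 form. C2-C3 rises to a double bond, and C9-C5 drops to a single bond. The reacting atoms form a ring of six atoms at the transition state.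

Next comes the height of the climb. The forecaster reasoned that the height would come from four sigma bonds reorganising at once with poor orbital overlap. It expected the heteroatoms on C2 and C3 to lower that height noticeably and not dramatically. For the hydrogen in transit between C3 and C9, the forecaster expected lengths to suit a transition state in the middle: the forming C9-H3 bond should be somewhat longer than the breaking H3-C3 bond, and both should be stretched well beyond a normal carbon-hydrogen bond.

Here we leave the drawings and open the calculation. To name the two molecules, partner A is `N[CH2:3][CH2:2]O`, which bears C2, C3, H2 and H3, and partner B is `[CH2:5]=[CH:9]C`, which bears C5 and C9. One convention comes next: energies are given in electronic energy at ωB97M-V/def2-TZVP//B3LYP-D3(BJ)/def2-SVP in the gas phase, unless something else is named, and a barrier is counted from the separated molecules.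

Before any atom moves, the frontier orbitals of the separate molecules offer two pairings. The gap from the HOMO of partner B to the LUMO of partner A at B3LYP-D3(BJ)/def2-SVP, 8.4 eV, is larger than the gap from the HOMO of partner A to the LUMO of partner B at B3LYP-D3(BJ)/def2-SVP, 6.8 eV. Between the two sides of the step, the calculation has a reaction energy in electronic energy between the separate, relaxed molecules of the two sides at ωB97M-V/def2-TZVP//B3LYP-D3(BJ)/def2-SVP in the gas phase that comes to -1.9 kcal/mol.

The cost of reaching the saddle point can be split between the two molecules and their contact. The electronic distortion energy of partner B at B3LYP-D3(BJ)/def2-SVP in the gas phase, 17.5 kcal/mol, is smaller than that of partner A, 53.3 kcal/mol. The 53.3 kcal/mol of electronic energy to distort partner A, the 17.5 kcal/mol of electronic energy to distort partner B and the electronic interaction energy of -25.5 kcal/mol between them add up to the barrier of 45.3 kcal/mol in electronic energy above the separated molecules at B3LYP-D3(BJ)/def2-SVP in the gas phase.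

Now the height itself. With the saddle point and the minima on both sides kept as optimised at B3LYP-D3(BJ)/def2-SVP, the barrier in electronic energy above the separated molecules in the gas phase comes to 45.3 kcal/mol at B3LYP-D3(BJ)/def2-SVP, 54.5 kcal/mol at M06-2X/def2-TZVP and 55.1 kcal/mol at ωB97M-V/def2-TZVP. The blind forecast of 41.0 kcal/mol for the barrier in electronic energy above the separated molecules at ωB97M-V/def2-TZVP//B3LYP-D3(BJ)/def2-SVP in the gas phase lies 14.1 kcal/mol under the calculated value.

Next, the path. The path has a single stage.

Take C9-H3: the path closes with a C9-H3 distance of 1.10 Å at the product end of the path, and the optimised saddle point has a C9-H3 distance of 1.31 Å at the transition state. The forecast of 1.42 Å for C9-H3 is 0.11 Å longer than the calculated value.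

On the other side of H3, the path opens with an H3-C3 distance of 1.11 Å at the reactant end of the path, and the saddle point has an H3-C3 distance of 1.45 Å at the transition state. The forecast of 1.36 Å for H3-C3 is 0.09 Å shorter than the calculated value and counts as a hit. But the guess that the forming C9-H3 bond would be longer than the breaking H3-C3 bond does not hold: at the saddle point C9-H3 is the shorter of the two.

The other hydrogen, H2, shows an H2-C2 distance of 1.29 Å and a C5-H2 distance of 1.51 Å.

Lengths are one measure, and bond orders are another. The charges are IAO charges and the bond orders are of Wiberg's kind, in the IAO basis, at B3LYP-D3(BJ)/def2-SVP. Around H3 the saddle point has C9-H3 with a bond order of 0.53 at the transition state and H3-C3 with a bond order of 0.40. Around H2 it has C5-H2 with a bond order of 0.37 and H2-C2 with a bond order of 0.57. The carbon frame shows C2-C3 with a bond order of 1.23 and C9-C5 with a bond order of 1.33.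

Turning to charge, partner A has given up 0.19 e of charge at the transition state, and partner B has taken up 0.19 e of charge at the transition state.

What remains is the progress of each bond. C9-H3 has made 56% of its change in bond order at the transition state, and C5-H2 has made 39% of its change in bond order. For the two bonds that break, H3-C3 has made 57% of its change in bond order, and H2-C2 has made 39% of its change in bond order. The four forming and breaking bonds have made 48% of their change in bond order on average. The blind forecast that the transition state would be central holds: the saddle point is central.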